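The forecaster thought of this drawing as a plain, unactivated case: `N#CC[N:9]=[N+:1]=[N-:7].Fc1ccccc1C[C:6]#[CH:4]>>N#CC[n:9]1[n:1][n:7][c:6](Cc2ccccc2F)[cH:4]1`.

The step drawn here, read from left to right, is a 1,3-dipolar cycloaddition of an azide to an alkyne.

Partner A is `N#CC[N:9]=[N+:1]=[N-:7]`, which bears N1, N7 and N9, and partner B is `[CH:4]#[C:6]Cc1ccccc1F`, which bears C4 and C6.

Let us read the drawing together on the board before anything else. In partner A, N9 carries a methylene that bears the cyano group, and N1 stands between N9 and N7. In partner B, C4 carries the hydrogen, and C6 carries a methylene that bears the fluorinated benzene ring. The fluorine stands on the ring carbon next to the one with the methylene. On the right of the arrow we have a new ring of five atoms. N9-C4 and N7-C6 are the two bonds that form, and the two methylene groups stay on N9 and on C6.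

Now back to the forecaster's reasoning, from the structures alone. The forecaster reasoned that one methylene insulated the aryl ring from the triple bond. It reasoned that the fluorine was too remote to do much. The forecaster judged the alkyne to be essentially unactivated. The forecaster concluded that a plain thermal step of this kind should face a barrier in keeping with that, and it guessed a figure above the complex.

The geometry came next in that reasoning. The forecaster assumed that the two new bonds would differ at the saddle point. The terminal nitrogen N7 should be the more reactive end of the dipole, so N7-C6 should be the shorter and the more advanced of the two. The forecaster reasoned that N9 would trail, carrying the cyanomethyl group and meeting the terminus of the alkyne. The forecaster pictured both partial bonds as long beside the ring bonds of the product. It pictured the alkyne as moderately bent. The forecaster concluded that the transition state would sit roughly midway along the path, central in look.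

We turn now to the calculation: here the level is PBE0-D3(BJ)/def2-TZVP//B3LYP-D3(BJ)/def2-SVP in the gas phase, energies are told in electronic energy and a barrier is measured from the complex of the two partners, save where something else is named. How high is the climb? The saddle point stands at a barrier of 21.9 kcal/mol at PBE0-D3(BJ)/def2-TZVP//B3LYP-D3(BJ)/def2-SVP in the gas phase, in electronic energy, above the complex of the two partners. The blind forecast of 25.0 kcal/mol for the barrier in electronic energy above the complex of the two partners at PBE0-D3(BJ)/def2-TZVP//B3LYP-D3(BJ)/def2-SVP in the gas phase turned out 3.1 kcal/mol too high. For the whole step we write down a reaction energy of -72.8 kcal/mol at PBE0-D3(BJ)/def2-TZVP//B3LYP-D3(BJ)/def2-SVP in the gas phase, in electronic energy, between the minima at the two ends of the path.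

Now the geometry at the top of the climb. What do the two new bonds look like there? On one side of the board we have N9-C4 measuring 2.22 Å at the transition state. The forecast of 2.25 Å for N9-C4 turned out 0.03 Å too long, which counts as a hit. On the other side we have N7-C6 measuring 2.18 Å. The forecast of 2.15 Å for N7-C6 turned out 0.03 Å too short, which counts as a hit. Beside these two we write N9-C4 measuring 1.36 Å at the product end of the path and N7-C6 measuring 1.37 Å.

Lengths give us one scale, and we want a second one for the amount of bonding. For that scale, the bond orders are of Wiberg's kind, in the IAO basis and the charges are IAO charges, at B3LYP-D3(BJ)/def2-SVP. The two new bonds show a bond order of 0.26 for N9-C4 at the transition state and a bond order of 0.29 for N7-C6. The bonds already present in the partners appear as a bond order of 2.14 for N1-N7 and a bond order of 2.54 for C4-C6.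

What about the frontier orbitals of the two partners? Partner A brings the HOMO of partner A at -7.9 eV at B3LYP-D3(BJ)/def2-SVP and the LUMO of partner A at -1.6 eV at B3LYP-D3(BJ)/def2-SVP. Partner B brings the HOMO of partner B at -6.8 eV at B3LYP-D3(BJ)/def2-SVP and the LUMO of partner B at -0.6 eV at B3LYP-D3(BJ)/def2-SVP. The gap from the HOMO of partner A to the LUMO of partner B at B3LYP-D3(BJ)/def2-SVP, 7.3 eV, is larger than the gap from the HOMO of partner B to the LUMO of partner A at B3LYP-D3(BJ)/def2-SVP, 5.3 eV. Does charge move between the partners on the way up? Partner A has taken up 0.04 e of charge at the transition state, and partner B has given up 0.04 e of charge at the transition state.

One question remains on the board: where along the path does this saddle point stand? Along the path the bonds change in one stage. N9-C4 has covered 21% of the way to its product bond order at the transition state, and N7-C6 has covered 22% of the way to its product bond order. On average the two forming bonds stand at 21% of their change in bond order. At the transition state, N7-C6 and N9-C4 are about equally far along, with a synchronicity of 0.99 at the transition state. The blind forecast that the transition state would be central does not hold: this is an early transition state. On the same geometries the more reliable ωB97M-V/def2-TZVP gives this step a reaction energy of -69.4 kcal/mol.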